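Read off the drawing, partner A is `CC(=O)[CH:5]=[N+:9]=[N-:3]`, which bears N3, C5 and N9, and partner B is `[CH2:4]=[C:7](C)COC`, which bears C4 and C7. In partner A the carbon C5 carries one hydrogen and an acetyl group, and it is joined to N9, which is joined to the terminal N3. In partner B the atom C4 is a plain methylene end, while C7 carries a methyl group and a methoxymethyl group.

Which bonds have to change? C5-C4 forms and N3-C7 forms, so C5, N9, N3, C7 and C4 become one ring. In the drawn product C4-C7 drops to a single bond, and C5-N9 drops to a single bond as well.

What would one expect from these structures alone? The forecaster reasoned that the methylene end C4 is the open end of the alkene, so the bond from C5 to it should be made readily. It expected the bond from N3 to C7 to be the weaker of the pair at the saddle point, since C7 bears two carbon groups. The forecaster concluded that the carbon-carbon bond would be the shorter and the further along. The forecaster thought the acetyl group would pull electron density out of the dipole, and it judged the s-trans arrangement to give somewhat less stabilisation than the alternative. The barrier should therefore lie in the upper part of the usual range for such additions.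

How long are the new bonds at the saddle point? The optimised structure, a ring of five reacting atoms, shows lengths of 2.23 Å for C5-C4 and 2.22 Å for N3-C7 at the transition state. For the carbon-carbon contact, the forecast of 2.20 Å for C5-C4 is 0.03 Å shorter than the calculated value and counts as a hit. The forecast of 2.65 Å for N3-C7 is 0.43 Å longer than the calculated value.

How far has each bond come? A word on the measures used: the bond orders are of Wiberg's kind, in the IAO basis and the charges are IAO charges, at B3LYP-D3(BJ)/def2-SVP. By this count C5-C4 stands at 36% of its change in bond order at the transition state, and N3-C7 stands at 32% of its change in bond order. On the matter of which bond has gone further, the blind forecast that C5-C4 would be further along than N3-C7 at the transition state does not hold: C5-C4 and N3-C7 are about equally far along at the transition state. As for the place between the two ends, this is an early transition state.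

How high is the climb? The convention comes in here: barriers are counted from the separated molecules; unless something else is named they are given in electronic energy, in the gas phase, at ωB97M-V/def2-TZVP//B3LYP-D3(BJ)/def2-SVP. The calculation gives a 16.9 kcal/mol barrier in electronic energy above the separated molecules at ωB97M-V/def2-TZVP//B3LYP-D3(BJ)/def2-SVP in the gas phase. Set against that number, the blind forecast of 18.0 kcal/mol for the barrier in electronic energy above the separated molecules at ωB97M-V/def2-TZVP//B3LYP-D3(BJ)/def2-SVP in the gas phase lies 1.1 kcal/mol over the calculated value and counts as a hit.

Where does the step end? The ring closure finishes with a -37.1 kcal/mol reaction energy in electronic energy between the separate, relaxed molecules of the two sides at ωB97M-V/def2-TZVP//B3LYP-D3(BJ)/def2-SVP in the gas phase.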